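The forecaster thought at once of a dipole adding across a ring double bond. From the structures one would expect the three-atom molecule to be a reluctant partner. The forecaster reasoned that its pi electrons are strongly bound and that its frontier orbitals should sit at a distance from those of the alkene. It reasoned that bringing two separate molecules into one should cost free energy on top of that. The forecaster judged that the acetyl group could help somewhat in the s-cis arrangement but would compensate only in part. The barrier was therefore expected to be high.

On the geometry, the forecaster argued that the terminal nitrogen should be the electrophilic end of the dipole and that the acetyl-bearing carbon should carry the greater weight of the alkene's filled orbital. It reasoned that the nitrogen-carbon contact would therefore be the tighter of the two at the saddle point. The oxygen end was thought to be the weaker partner, so its contact to carbon was expected to stay the longer one. The forecaster assumed that the addition would release only some energy, so it expected a transition state that is neither early nor late but central.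

What do the drawn structures themselves say? Here partner A is `[N-:3]=[N+:8]=[O:5]`, which bears N3, O5 and N8, and partner B is `CC(=O)[C:7]1=[CH:4]CCCC1`, which bears C4 and C7. The reaction is `[N-:3]=[N+:8]=[O:5].CC(=O)[C:7]1=[CH:4]CCCC1>>CC(=O)[C@:7]12CCCC[C@H:4]1[O:5][N:8]=[N:3]2`. O5-C4 forms and N3-C7 forms, and a new ring of five atoms is fused onto the six-membered carbon ring. C4-C7, drawn double in partner B, drops to a single bond, and so does O5-N8, drawn double in partner A. At the saddle point the reacting atoms make a ring of five atoms, and the acetyl carbonyl group is s-cis to the reacting double bond beside it.

How long is the oxygen-carbon contact there? The optimised structure has O5-C4 at 2.01 Å at the transition state, on the way to O5-C4 at 1.45 Å at the product end of the path. For this distance, the blind forecast of 2.25 Å for O5-C4 at the transition state was 0.24 Å too long.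

And the nitrogen-carbon contact? The same structure shows N3-C7 at 2.04 Å, and the path ends with N3-C7 at 1.48 Å at the product end of the path. The blind forecast of 2.05 Å for N3-C7 at the transition state was 0.01 Å too long, which counts as a hit.

How high is the climb? A convention comes before the number: barriers are counted from the separated molecules; unless something else is named they are given in free energy (harmonic, 1 atm), in the gas phase, at PBE0-D3(BJ)/def2-TZVP//B3LYP-D3(BJ)/def2-SVP. The calculation finds a 41.1 kcal/mol barrier in free energy (harmonic, 1 atm) above the separated molecules at PBE0-D3(BJ)/def2-TZVP//B3LYP-D3(BJ)/def2-SVP in the gas phase. On the height, the blind forecast of 38.0 kcal/mol for the barrier in free energy (harmonic, 1 atm) above the separated molecules at PBE0-D3(BJ)/def2-TZVP//B3LYP-D3(BJ)/def2-SVP in the gas phase was 3.1 kcal/mol too low.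

Where on the way from reactants to product does the saddle point stand? This is asked of bond orders, and the charges are IAO charges and the bond orders are of Wiberg's kind, in the IAO basis, at B3LYP-D3(BJ)/def2-SVP. In these terms O5-C4 stands at 41% of its change in bond order at the transition state, and N3-C7 stands at 44% of its change in bond order. Within the old framework the computed values are a bond order of 1.37 for C4-C7 and a bond order of 2.08 for N3-N8. Across the new bonds, the two forming bonds have made 42% of their change in bond order on average. As to the position, the blind forecast that the transition state would be central holds: this is a central transition state.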